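Student: How would someone who sees only the structures size up the splitting of this four-membered ring, and how does that compare with the calculation?

Tutor: Let us begin where the forecaster began. The forecaster thought at once of a four-membered ring that would come apart into two pieces, each with a new carbon-nitrogen double bond. You can read the bookkeeping off the drawing. The reactant is `C=C[N:9]1[CH2:8][NH:1][C:5]1(C)OC`, a ring of two nitrogens and two carbons. C5 carries a methyl group and a methoxy group, N9 carries a vinyl group, C8 is a plain methylene and N1 bears a hydrogen. C5-N9 breaks and N1-C8 breaks. What remains is `C=C[N:9]=[CH2:8]` and `[H]/[N:1]=[C:5](\C)OC`.

Now the reasoning. The forecaster argued that an even, four-centre splitting would be disfavoured. It reasoned that the ring should open unevenly, with one bond stretched a long way and the other stretched less. To choose between them, the forecaster pictured positive charge building on C5 as C5-N9 stretches. It thought that the methoxy group and the lone pair of N1 would steady that charge, and that the vinyl group would spread the negative charge left on N9. The other way round, the forecaster judged, would put the positive charge on the unsubstituted methylene and the negative charge on a nitrogen with nothing to share it with. The forecaster therefore expected C5-N9 to be the long bond at the saddle point and expected N1-C8 to be weakened yet still bonded.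

For the barrier, the forecaster reasoned that opening a small ring and the support for both charges should make the splitting cheaper. It also reasoned that two sigma bonds to nitrogen would still have to be paid for, while two pi bonds replacing them should leave the reaction close to thermoneutral. From that near balance, and from one bond being largely gone and the other only partly, the forecaster concluded that the saddle point would be central.

Now to the computed geometry. Both ring bonds start alike, with C5-N9 measuring 1.47 Å at the reactant end of the path and N1-C8 measuring 1.47 Å. The optimised saddle point has C5-N9 measuring 2.45 Å at the transition state. On this distance, the forecast of 2.20 Å for C5-N9 is 0.25 Å shorter than the calculated value. Its partner across the ring appears with N1-C8 measuring 1.52 Å. The forecast of 1.75 Å for N1-C8 is 0.23 Å longer than the calculated value.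

Lengths are one gauge of a bond and bond orders are another. A word on terms: by bond order is meant the Wiberg bond order in the IAO basis, by charge the IAO charge, at B3LYP-D3(BJ)/def2-SVP. On that gauge, C5-N9 stands at 85% of its change in bond order at the transition state, while N1-C8 stands at 12% of its change in bond order. Averaged over the pair, the two breaking bonds have made 49% of their change in bond order on average. Where that places the saddle point along the path: the blind forecast that the transition state would be central holds: the saddle point is central.

The height of the climb remains. A note on conventions: what follows is electronic energy at ωB97M-V/def2-TZVP on geometries from B3LYP-D3(BJ)/def2-SVP in the gas phase wherever nothing else is named, with each barrier counted from the minimum at the reactant end of the path. The calculation finds a 40.5 kcal/mol barrier in electronic energy above the minimum at the reactant end of the path at ωB97M-V/def2-TZVP//B3LYP-D3(BJ)/def2-SVP in the gas phase. Against that figure, the blind forecast of 33.0 kcal/mol for the barrier in electronic energy above the minimum at the reactant end of the path at ωB97M-V/def2-TZVP//B3LYP-D3(BJ)/def2-SVP in the gas phase lies 7.5 kcal/mol under the calculated value.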